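`Fc1c(F)c(F)c([S@:7](=[O:6])[S:8][CH2:3]c2ccccc2)c(F)c1F`

Start with the drawing. S7 carries the pentafluorophenyl ring and O6, and it is joined to S8. S8 links on to C3, a carbon with a phenyl ring and the hydrogen H3 on it. So O6 and H3 sit at the two ends of a short chain through S7, S8 and C3.

The step as drawn: `Fc1c(F)c(F)c([S@:7](=[O:6])[S:8][CH2:3]c2ccccc2)c(F)c1F>>Fc1c(F)c(F)c([S:7][OH:6])c(F)c1F.c1ccc([CH:3]=[S:8])cc1`

As drawn, from left to right, this step is a syn elimination of a thiosulfinate over five centres, giving a thiocarbonyl compound and a sulfenic acid.

Reading the two sides against each other: one bond forms, H3-O6, and two break, H3-C3 and S8-S7. C3-S8 gains double-bond character, and S7-O6 drops to a single bond. At the transition state H3, O6, S7, S8 and C3 make a ring of five atoms. One molecule goes in and two come out.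

Open points for these notes: how high is this saddle point, how much does that number move when the same structures get other levels, and where does the step end relative to its start?

Convention for everything below: unless the sentence names something else, read every energy as electronic energy at ωB97M-V/def2-TZVP on geometries from B3LYP-D3(BJ)/def2-SVP in the gas phase and every barrier as measured from the reactant at its lowest located minimum.

On that footing the step has a 28.3 kcal/mol barrier in electronic energy above the reactant at its lowest located minimum at ωB97M-V/def2-TZVP//B3LYP-D3(BJ)/def2-SVP in the gas phase.

Now keep the structures fixed and change only the energy evaluation. Which number goes with which level? With the saddle point and the minima on both sides kept as optimised at B3LYP-D3(BJ)/def2-SVP, the barrier in electronic energy above the reactant at its lowest located minimum in the gas phase comes to 17.5 kcal/mol at B3LYP-D3(BJ)/def2-SVP, 21.4 kcal/mol at B3LYP-D3(BJ)/6-31G(d), 22.1 kcal/mol at M06-2X/6-31G(d), 17.5 kcal/mol at PBE0-D3(BJ)/def2-SVP and 28.3 kcal/mol at ωB97M-V/def2-TZVP.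

Useful to note each shift separately, always against the level that supplied the geometries. From B3LYP-D3(BJ)/def2-SVP to B3LYP-D3(BJ)/6-31G(d)//B3LYP-D3(BJ)/def2-SVP the barrier, counted from the reactant at its lowest located minimum, rises by 3.9 kcal/mol; both barriers are in electronic energy in the gas phase. Next on the list, from B3LYP-D3(BJ)/def2-SVP to M06-2X/6-31G(d)//B3LYP-D3(BJ)/def2-SVP the barrier, counted from the reactant at its lowest located minimum, rises by 4.6 kcal/mol; both barriers are in electronic energy in the gas phase. Then the remaining one, from B3LYP-D3(BJ)/def2-SVP to PBE0-D3(BJ)/def2-SVP//B3LYP-D3(BJ)/def2-SVP the barrier, counted from the reactant at its lowest located minimum, moves by 0.0 kcal/mol: the two values count as about the same; both barriers are in electronic energy in the gas phase.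

Last point: where the step leads, with the sulfenic acid and the thiocarbonyl compound as separate products on the right of the drawing.

The step ends with a 6.3 kcal/mol reaction energy in electronic energy between the minima at the two ends of the path at ωB97M-V/def2-TZVP//B3LYP-D3(BJ)/def2-SVP in the gas phase.

The path also has a -2.3 kcal/mol reaction energy in electronic energy between the minima at the two ends of the path at B3LYP-D3(BJ)/def2-SVP in the gas phase.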